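The dipole `C/[N+:3]([CH2-:5])=[CH:7]/[C:1](C)=O` and the diene `C=CC[CH:8]=[CH2:4]` can be read directly as drawn. In the dipole, N3 carries a methyl group and a formal positive charge, and it stands between the two carbons that react. C5 is a bare methylene end with a formal negative charge. C7 is double-bonded to N3 and bears one hydrogen and the acetyl group, attached through its carbonyl carbon C1. In the diene, C4 is a bare terminal methylene and C8 bears the allyl chain, with C4-C8 as the reacting double bond.

Two bonds form in every path, and the fork lies in which atoms are joined. In the apart paths, `C/[N+:3]([CH2-:5])=[CH:7]/[C:1](C)=O.C=CC[CH:8]=[CH2:4]>>C=CC[C@@H:8]1[CH2:5][N:3](C)[C@@H:7]([C:1](C)=O)[CH2:4]1`, C7 bonds to C4 and C5 bonds to C8, leaving the two substituted carbons apart. In the bonded paths, `C/[N+:3]([CH2-:5])=[CH:7]/[C:1](C)=O.C=CC[CH:8]=[CH2:4]>>C=CC[C@@H:8]1[C@@H:7]([C:1](C)=O)[N:3](C)[CH2:5][CH2:4]1`, C7 bonds to C8 and C5 bonds to C4, joining the two substituted carbons directly. In either case C4-C8 and C7-N3 drop to single bonds, and every product as drawn holds a five-membered ring. Each way of joining the atoms comes in two shapes, endo and exo. In an endo path the allyl group points to the side of the dipole's middle atom, and in an exo path it points away from it. The four products are `C=CC[C@H]1C[C@H](C(C)=O)N(C)C1` for endo apart, `C=CC[C@@H]1C[C@H](C(C)=O)N(C)C1` for exo apart, `C=CC[C@H]1CCN(C)[C@@H]1C(C)=O` for endo bonded and `C=CC[C@@H]1CCN(C)[C@@H]1C(C)=O` for exo bonded.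

The forecaster reasoned that the alkene carried no activating group and that the barrier would depend mainly on how cleanly the two pairs of atoms could approach. It reasoned that each forming bond in the apart paths would have one unhindered partner. The bonded paths would force C7 and C8 to meet directly, and the acetyl group and the allyl chain would have to pass each other. That contact should put both bonded barriers above both apart barriers. The forecaster expected that the endo shape would let the allyl chain lean on the flat dipole and would give endo apart a barrier below that of exo apart. Among the bonded paths, the forecaster mistakenly took endo to push the allyl chain toward the acetyl group and exo to turn it away, though with the dipole as drawn it is exo that puts the two groups on the same side. On that mistaken premise, exo bonded should lie below endo bonded, and endo bonded should have the highest barrier of the four.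

The level is ωB97M-V/def2-TZVP//B3LYP-D3(BJ)/def2-SVP in the gas phase, the energies are given in electronic energy and a barrier is counted from the separated molecules, unless something else is named. The sequence of the four barriers: the blind forecast that the barriers would rise in the order the endo substituted carbons apart path, the exo substituted carbons apart path, the exo substituted carbons bonded path and the endo substituted carbons bonded path does not hold: in rising order of the barrier in electronic energy above the separated molecules at ωB97M-V/def2-TZVP//B3LYP-D3(BJ)/def2-SVP in the gas phase: the exo substituted carbons bonded path, 5.1 kcal/mol, and the endo substituted carbons bonded path, 5.3 kcal/mol, and the exo substituted carbons apart path, 5.3 kcal/mol, about the same; the endo substituted carbons apart path, 7.0 kcal/mol.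

For the two bonded paths, the barrier in electronic energy above the separated molecules at ωB97M-V/def2-TZVP//B3LYP-D3(BJ)/def2-SVP in the gas phase of the exo substituted carbons bonded path and that of the endo substituted carbons bonded path lie 0.2 kcal/mol apart, which counts as about the same, and the exo substituted carbons bonded path and the endo substituted carbons bonded path lie too close to name a winner. On the exo side of the fork, the barrier in electronic energy above the separated molecules at ωB97M-V/def2-TZVP//B3LYP-D3(BJ)/def2-SVP in the gas phase of the exo substituted carbons bonded path and that of the exo substituted carbons apart path lie 0.2 kcal/mol apart, which counts as about the same. The remaining comparison brings in the endo apart path: the barrier in electronic energy above the separated molecules at ωB97M-V/def2-TZVP//B3LYP-D3(BJ)/def2-SVP in the gas phase of the exo substituted carbons bonded path lies 1.9 kcal/mol below that of the endo substituted carbons apart path. Across all four paths the calculation has a range of 1.9 kcal/mol between the lowest and the highest value of the barrier in electronic energy above the separated molecules at ωB97M-V/def2-TZVP//B3LYP-D3(BJ)/def2-SVP in the gas phase in the series.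

The four saddle points come next. All of them are s-cis, with the oxygen of the carbonyl group on C7 on the same side of its bond to C7 as the double bond C7-N3. Bond orders are Wiberg bond orders in the IAO basis, at B3LYP-D3(BJ)/def2-SVP.

In the optimised structures, C7-C4 at the transition state of the endo substituted carbons apart path, 2.50 Å, is longer than C5-C8, 2.23 Å. C7-C4 has covered 24% of the way to its product bond order at the transition state of the endo substituted carbons apart path, and C5-C8 has covered 35% of the way to its product bond order.

The exo partner of this path has its own pair of distances: C5-C8 at the transition state of the exo substituted carbons apart path, 2.24 Å, is shorter than C7-C4, 2.49 Å. C7-C4 has covered 24% of the way to its product bond order at the transition state of the exo substituted carbons apart path, and C5-C8 has covered 35% of the way to its product bond order.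

Where the substituted carbons are joined, C7-C8 at the transition state of the endo substituted carbons bonded path, 2.55 Å, is longer than C5-C4, 2.19 Å. C7-C8 has covered 22% of the way to its product bond order at the transition state of the endo substituted carbons bonded path, and C5-C4 has covered 37% of the way to its product bond order.

The exo shape of the same joining has this geometry: C7-C8 at the transition state of the exo substituted carbons bonded path, 2.65 Å, is longer than C5-C4, 2.15 Å. C7-C8 has covered 21% of the way to its product bond order at the transition state of the exo substituted carbons bonded path, and C5-C4 has covered 39% of the way to its product bond order. On this path, C5-C4 is further along than C7-C8 at the transition state of the exo substituted carbons bonded path. Along the reaction coordinate, the transition state is early in all four paths.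

The two ends of each reaction can also be compared. The calculation has a reaction energy of -57.7 kcal/mol in electronic energy between the separate, relaxed molecules of the two sides at ωB97M-V/def2-TZVP//B3LYP-D3(BJ)/def2-SVP in the gas phase on the endo substituted carbons apart path. Beside it stands a reaction energy of -56.7 kcal/mol in electronic energy between the separate, relaxed molecules of the two sides at ωB97M-V/def2-TZVP//B3LYP-D3(BJ)/def2-SVP in the gas phase on the exo substituted carbons apart path. Next comes a reaction energy of -58.4 kcal/mol in electronic energy between the separate, relaxed molecules of the two sides at ωB97M-V/def2-TZVP//B3LYP-D3(BJ)/def2-SVP in the gas phase on the endo substituted carbons bonded path. The fourth entry is a reaction energy of -56.5 kcal/mol in electronic energy between the separate, relaxed molecules of the two sides at ωB97M-V/def2-TZVP//B3LYP-D3(BJ)/def2-SVP in the gas phase on the exo substituted carbons bonded path.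

A second set of barriers completes the account. Its entry for endo apart is a 2.9 kcal/mol barrier in electronic energy above the separated molecules at B3LYP-D3(BJ)/def2-SVP in the gas phase on the endo substituted carbons apart path. For exo apart there is a 1.2 kcal/mol barrier in electronic energy above the separated molecules at B3LYP-D3(BJ)/def2-SVP in the gas phase on the exo substituted carbons apart path. Endo bonded shows a 0.8 kcal/mol barrier in electronic energy above the separated molecules at B3LYP-D3(BJ)/def2-SVP in the gas phase on the endo substituted carbons bonded path. Exo bonded shows a 0.2 kcal/mol barrier in electronic energy above the separated molecules at B3LYP-D3(BJ)/def2-SVP in the gas phase on the exo substituted carbons bonded path.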